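`CC(=O)OC[C:9](=[O:7])[Si:6](C)(C)C`

The bonds to watch are Si6-O7, which has to be made, and Si6-C9, which has to be broken, and both stand in `CC(=O)OC[C:9](=[O:7])[Si:6](C)(C)C>>CC(=O)OC[C:9][O:7][Si:6](C)(C)C`. The step drawn here, read from left to right, is a 1,2-shift of silicon from carbon to oxygen in an acylsilane. What do you see to the left of the arrow? Read the reactant from its methyl end and you meet an acetate group: a methyl group on a carbonyl carbon, whose second oxygen, the ester oxygen, is joined to a methylene carbon with its two hydrogens. That methylene carbon is joined to C9. What does C9 carry? It has three neighbours: the methylene carbon, O7 through a double bond, and Si6 through a single bond. And Si6? It has four single bonds, one to C9 and three to methyl groups, so this is a trimethylsilyl group. O7 has C9 as its one neighbour. Neither side of the arrow has a ring, and neither carries a formal charge. Which atoms take part? Si6, O7 and C9 alone carry labels; the acetate group, the methylene carbon and the three methyl groups stand unchanged from left to right. Now look to the right of the arrow. Si6-O7 is the new bond, and the three methyl groups stay on silicon. Si6-C9 is lost, and C9-O7 drops to a single bond. O7 now bears two single bonds, to C9 and to Si6. C9 now bears two neighbours, the methylene carbon and O7, and no further atom: as drawn, it is a neutral carbene carbon. Electronic energies in the gas phase, barriers from the reactant at its lowest located minimum; both levels on geometries from B3LYP-D3(BJ)/def2-SVP. This step's barrier reads 31.0 kcal/mol at M06-2X/def2-TZVP and 30.4 kcal/mol at ωB97M-V/def2-TZVP, a move by -0.6 kcal/mol. Of its class 41 steps are computed alike: for them that move has a median of -0.2 kcal/mol, and eight of ten lie between -0.5 kcal/mol and 0.0 kcal/mol: this step lies under the lower end of that span. The class's median move, -0.2 kcal/mol, is small: what counts on a next step of this class computed alike is the allowance: the barrier at M06-2X/def2-TZVP with the median added came within 0.3 kcal/mol of the barrier at ωB97M-V/def2-TZVP in eight of ten or more of these steps. For this step the sum did not come within the allowance: 30.8 kcal/mol, 0.4 kcal/mol from its barrier at ωB97M-V/def2-TZVP; taken as it is, the barrier at M06-2X/def2-TZVP misses that at ωB97M-V/def2-TZVP by 0.6 kcal/mol; this step is one of the 41 steps counted.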